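The aromatic ring on ruthenium, the sulfonamide nitrogen and the thioether chain with its hydroxyl end all carry through this step intact. Here is the step, a ruthenium hydride complex meeting a ketone: `C[C:5](CCSCC[OH:1])=[O:8].[RuH:7]<-1<-2<-3<-4<-5<-6([N](CC[NH2:4]6)S(=O)(c6ccc(C)cc6)=[O:3])<-[cH]6[c]1(C)[cH]5[cH]2[c]3(C(C)C)[cH]46>>C[C@@H:5](CCSCC[OH:1])[OH:8].[Ru:7]<-1<-2<-3<-4<-56(<-[c]7(C(C)C)[cH]1[cH]2[c]3(C)[cH]5[cH]47)[NH:4]CC[N]6S(=O)(=[O:3])c1ccc(C)cc1`. Arrows in the drawing mark atoms through which ligands lend electrons to the metal, and neighbouring carbons with arrows are held side-on as one unit. The ligands on Ru7 at the start include cymene and a tosylated ethylenediamine. Behind the coordinates and energies stands OrbMol v2 (a neural network potential). At the start and at the end the two drawn molecules lie together as a single complex. What happens here is a transfer of two hydrogens, one from ruthenium and one from nitrogen, to a carbonyl group. In the drawing C5-H7 and O8-H4 form while Ru7-H7 and N4-H4 break. This is one step of the cycle, from a complex taken as already formed. Ru7 carries the hydride H7, its neighbour N4 carries H4, and C5-O8 is the carbonyl group of the ketone. The chain on that ketone holds a thioether sulfur partway along and ends in a hydroxyl group, and the sulfonyl group sits on the other nitrogen of the diamine.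

The forecaster had the structures, the type of step, the method and a remark on the start, but no number. The forecaster reasoned that the hydride H7 and the acidic proton H4 formed a polarised pair, with C5 taking H7 and O8 taking H4 through one ring in a concerted but uneven step, the hydride leading and the proton trailing. It judged that the electron-rich cymene ring made H7 more hydridic, that the tosyl group drew charge from the amido side, and that the unconjugated aliphatic ketone was only moderately electrophilic. It reasoned that the hydroxyl hydrogen H1 reached the sulfonyl oxygen O3 and that this hydrogen bond lowered start, saddle point and end about equally, leaving the barrier little changed. Because the start was already a minimum held near the metal, it expected a modest barrier. It weighed the bonds traded as roughly balanced, counted a cost for forming the unsaturated metal, allowed for the new alcohol hydrogen-bonding to the amido nitrogen, and committed to a slightly uphill step. From that it expected a somewhat late hydride transfer, with Ru7-H7 stretched only modestly.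

OrbMol v2 imitates ωB97M-V/def2-TZVPD; a small network taught at that level on similar steps corrected the electronic energies. Electronic energies include no zero-point energy, while a hydrogen moves in this step. Values are gas-phase electronic energy, counted from the starting minimum. The step needs a climb of 21.5 kcal/mol to the saddle point. A single conformer and arrangement of the partners was followed, and a lower one may exist. The guess for the barrier, 10.0 kcal/mol, proved 11.5 kcal/mol too low. The step ends 8.3 kcal/mol above its start, which leaves 13.2 kcal/mol for the reverse step. The forecast of 3.0 kcal/mol for the end minus the start proved 5.3 kcal/mol too low.

What does the top look like? At the saddle point the hydride lies nearer to carbon than to the metal but still bridges both, and the proton is on the move. Around the hydride, C5-H7 is 1.24 Å at the top and Ru7-H7 stands at 1.86 Å at the top. Along the path of the proton, O8-H4 is 1.28 Å at the top and N4-H4 comes to 1.20 Å at the top. The angle Ru7-H7-C5 is 151° at the top, and at the top the angle N4-H4-O8 comes to 166°. Ru7-N4 is 2.08 Å at the top, and at the top O8-C5 reads 1.33 Å. The guess of 1.55 Å for C5-H7 at the saddle point lay 0.31 Å too long, and for Ru7-H7 at the saddle the forecast stood at 1.73 Å, 0.13 Å too short. No bond lengths are given for the start and the end, as too few were checked. Out on the chain, H1···O3 keeps the value 1.9 Å from start to end. A stop on the way, at an ion pair in which only the hydride has moved, is not ruled out by this method, and it would mean a second saddle point.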